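`CC/[CH:7]=[N+:2](/C)[CH2-:3].CO/[CH:9]=[CH:1]/C`

Notes to self: the ring to start from is the ring of the reacting atoms at the saddle point, five atoms, C7, N2, C3, C1 and C9, in the step `CC/[CH:7]=[N+:2](/C)[CH2-:3].CO/[CH:9]=[CH:1]/C>>CC[C@@H:7]1[N:2](C)[CH2:3][C@@H:1](C)[C@@H:9]1OC`. The step drawn here, read from left to right, is a 1,3-dipolar cycloaddition of an azomethine ylide to an alkene. Reading the left side: in the first molecule N2 carries the formal positive charge and a methyl group, C3 is the methylene end with the formal negative charge, and C7 holds the ethyl group. In the second molecule C9 holds the methoxy group and C1 a methyl group. Two bonds form, C7-C9 and C3-C1, and these close the ring of the product. C7-N2 drops to a single bond. C9-C1 drops to a single bond. The transition state is endo, with methyl as the reference group on the alkene.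

The saddle point and the minima on both sides were optimised at B3LYP-D3(BJ)/def2-SVP; every other level below is a single point on those geometries. Two things stay open for me here. How high is the barrier for this step, and how much energy separates the two sides? And how far does each number differ from level to level?

The setting, unless another is named: electronic energy, B3LYP-D3(BJ)/def2-SVP, the gas phase, with a barrier measured from the separated molecules. Starting from the geometry's own level, the calculation finds a barrier that comes to 3.5 kcal/mol in electronic energy above the separated molecules at B3LYP-D3(BJ)/def2-SVP in the gas phase. The reaction, from the two molecules to the ring, comes out with a -63.8 kcal/mol reaction energy in electronic energy between the separate, relaxed molecules of the two sides at B3LYP-D3(BJ)/def2-SVP in the gas phase.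

Now the next level, a single point that leaves the structures untouched. Here the step has a barrier that comes to 2.5 kcal/mol in electronic energy above the separated molecules at B3LYP-D3(BJ)/6-31G(d)//B3LYP-D3(BJ)/def2-SVP in the gas phase. For the whole reaction, the same structures return a -66.6 kcal/mol reaction energy in electronic energy between the separate, relaxed molecules of the two sides at B3LYP-D3(BJ)/6-31G(d)//B3LYP-D3(BJ)/def2-SVP in the gas phase. In electronic energy in the gas phase, the change from B3LYP-D3(BJ)/def2-SVP to B3LYP-D3(BJ)/6-31G(d)//B3LYP-D3(BJ)/def2-SVP moves the barrier, counted from the separated molecules, by 1.0 kcal/mol: the two values count as about the same.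

The last level is again a single point on those structures. There the step has a barrier that comes to 3.6 kcal/mol in electronic energy above the separated molecules at M06-2X/6-31G(d)//B3LYP-D3(BJ)/def2-SVP in the gas phase. The reaction comes out with a -73.7 kcal/mol reaction energy in electronic energy between the separate, relaxed molecules of the two sides at M06-2X/6-31G(d)//B3LYP-D3(BJ)/def2-SVP in the gas phase. In electronic energy in the gas phase, the change from B3LYP-D3(BJ)/def2-SVP to M06-2X/6-31G(d)//B3LYP-D3(BJ)/def2-SVP moves the barrier, counted from the separated molecules, by 0.1 kcal/mol: the two values count as about the same. Outside that comparison, ωB97M-V/def2-TZVP, which benchmarks usually find more accurate, gives this step a barrier of 8.0 kcal/mol and a reaction energy of -67.7 kcal/mol on the same geometries.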